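A: Here is the step as drawn: `C[C:6]1([OH:2])C(O[CH:5]=[O:7])C[CH2:4]1>>C[C:6](C1C[CH2:4][CH:5]([OH:7])O1)=[O:2]`. On seeing it, the forecaster thought of a four-membered ring opening while a five-membered ring closes.
B: Which bonds carry that?
A: Reading the drawing: C4-C6 breaks, C5-C4 forms, O2-H2 breaks, O7-H2 forms. The reactant is `C[C:6]1([OH:2])[CH2:4]CC1O[CH:5]=[O:7]`, the product `C[C:6](=[O:2])C1C[CH2:4][CH:5]([OH:7])O1`.
B: How did the reasoning toward a barrier go?
A: The forecaster reasoned that a great deal would have to happen at once. It thought that the bond to the quaternary carbon would have to stretch a long way while the hydrogen is in flight. It expected a multi-bond rearrangement of this kind to be costly, and it expected the opening of the small ring to keep the cost from going higher.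
B: And the hydrogen itself?
A: The forecaster pictured the transfer between the two oxygens as roughly at its midpoint at the saddle point. The old bond to oxygen should be stretched, and the new one should still be the longer of the two.
B: What of the heavy atoms?
A: The forecaster thought that they would be somewhat short of their midpoint. With the hydrogen near the middle, it judged that the transition state should be called central.
B: Then let us go through the computed structure. Where does the hydrogen start?
A: The optimised minimum has O2-H2 measuring 0.97 Å at the reactant end of the path.
B: And at the saddle point?
A: There the calculation finds O2-H2 measuring 1.11 Å at the transition state. On that distance, the forecast of 1.15 Å for O2-H2 came out 0.04 Å too long, which counts as a hit.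
B: The other side of the hydrogen?
A: The same structure shows O7-H2 measuring 1.31 Å. The forecast of 1.30 Å for O7-H2 came out 0.01 Å too short, which counts as a hit.
B: What do the two carbon-carbon distances look like?
A: The saddle point has C4-C6 measuring 2.30 Å and C5-C4 measuring 2.30 Å. The reacting atoms form a ring of six atoms there.
B: What moves in the imaginary mode?
A: The structure carries a single imaginary frequency of 849i cm-1. Within it, of the stretching of the four forming and breaking bonds in the imaginary mode, O7-H2 makes up 54%, and of the stretching of the four forming and breaking bonds in the imaginary mode, O2-H2 makes up 36%.
B: I want bond orders next. What kind are they?
A: A word on definitions: bond orders are Wiberg bond orders in the IAO basis and charges are IAO charges.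
B: How far has each bond come?
A: For the ring bond, C4-C6 stands at 63% of its change in bond order at the transition state. For the new carbon-carbon bond, C5-C4 stands at 36% of its change in bond order. On this measure, the guess that the heavy atoms would be short of their midpoint holds for C5-C4 but not for C4-C6, which is past it. For the hydrogen, O2-H2 stands at 39% of its change in bond order and O7-H2 stands at 37% of its change in bond order.
B: And the set as a whole?
A: Across the set, the four forming and breaking bonds have made 44% of their change in bond order on average, with a synchronicity of 0.86 at the transition state. As to where the saddle point lies, the blind forecast that the transition state would be central holds: the saddle point is central.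
B: Does the path have any pause in it?
A: In the calculation the path runs in one stage, and along the path O2-H2 and O7-H2 change together.
B: Now the energies. Counted how?
A: By this convention: barriers are counted from the minimum at the reactant end of the path; unless something else is named they are given in electronic energy, in the gas phase, at B3LYP-D3(BJ)/def2-SVP.
B: Where does the product end lie?
A: The step comes with a -10.9 kcal/mol reaction energy in electronic energy between the minima at the two ends of the path at B3LYP-D3(BJ)/def2-SVP in the gas phase.
B: What do the other functionals say of the climb?
A: One single-point evaluation yields a barrier of 67.7 kcal/mol in electronic energy above the minimum at the reactant end of the path at M06-2X/def2-TZVP//B3LYP-D3(BJ)/def2-SVP in the gas phase. The other yields a barrier of 68.0 kcal/mol in electronic energy above the minimum at the reactant end of the path at ωB97M-V/def2-TZVP//B3LYP-D3(BJ)/def2-SVP in the gas phase.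
B: And at the level of the geometry?
A: There the climb comes out as a barrier of 62.5 kcal/mol in electronic energy above the minimum at the reactant end of the path at B3LYP-D3(BJ)/def2-SVP in the gas phase. Against this number, the blind forecast of 38.0 kcal/mol for the barrier in electronic energy above the minimum at the reactant end of the path at B3LYP-D3(BJ)/def2-SVP in the gas phase came out 24.5 kcal/mol too low.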